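`C/[N:3]=[C:4](\c1ccc(F)cc1)[O:6][c:7]1ccccc1`

A methyl group sits on N3 of the imidate `C/[N:3]=[C:4](\c1ccc(F)cc1)[O:6][c:7]1ccccc1`, and that nitrogen is joined by a double bond to C4. C4 carries two other groups: O6, and a phenyl ring with a fluorine on the ring carbon opposite the link to C4. O6 in turn carries a plain phenyl ring, attached through C7, and the ring carbons next to C7 bear hydrogen and nothing else. The product is the tertiary amide `C[N:3]([C:4](c1ccc(F)cc1)=[O:6])[c:7]1ccccc1`. As drawn, from left to right, this step is a Chapman rearrangement.

Set the two drawings side by side and the bookkeeping is short. Every atom of the starting material turns up in the product, so the two are isomers, and neither carries a formal charge. The phenyl ring that sits on oxygen in the imidate sits on nitrogen in the amide, and C7 is the ring carbon that changes partners. C7-O6 breaks and C7-N3 forms, so one bond is lost and one new bond appears. The chain of N3, C4 and O6 stays connected from one end of the step to the other, and C7 moves from the oxygen end of that chain to the nitrogen end.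

Within the chain, the drawn bonds swap their orders. O6-C4 rises to a double bond, and C4-N3 drops to a single bond. The methyl group stays on N3, and the fluorinated ring stays on C4. C4 keeps the same three neighbours, N3, O6 and the ring carbon of the fluorinated ring, on both sides of the arrow. The neighbours of the other reacting atoms do change. N3 starts bonded to the methyl carbon and C4, and in the amide it is bonded to the methyl carbon, C4 and C7. O6 starts between C4 and C7 and ends as the carbonyl oxygen, bound to C4 alone. In the amide, then, the nitrogen bears a methyl group, a phenyl ring and the acyl carbon C4, and C4 bears the fluorinated ring.

Energies are electronic, at B3LYP-D3(BJ)/def2-SVP in the gas phase, counted from the minimum at the reactant end of the path; how far a bond has come means the share made of its change in Wiberg bond order between the path's two ends. 39.4 kcal/mol is the barrier, -17.6 kcal/mol the reaction energy. The saddle point has C7-N3 at 1.82 Å (bond order 0.51) and C7-O6 at 1.69 Å (bond order 0.58). At the saddle point the two forming and breaking bonds have come 46% of their way on the mean; its class, 111 steps computed alike, has a median of 46%, with eight of ten from 45% to 47%: this step lies at that median. Up to a reaction energy of -18.7 kcal/mol, their median, these steps make up the more downhill half, with saddle points at a median of 46%; the other half at 46%: within a point of each other: in this class the two halves do not part; this step is of the less downhill half. Its class beside two others computed alike, in the order of their median reaction energies; each gives that median and the median of how far the bonds have come at the saddle points: 205 steps of the kind a Curtius rearrangement: -47.6 kcal/mol, 34%; this step's own class, 111 steps: -18.7 kcal/mol, 46%; 82 steps of the kind a loss of dihydrogen from a cyclohexa-1,4-diene to an arene: -2.6 kcal/mol, 48%. On a next step of this step's class allow for one point to either side of the class's median: eight of ten or more of its steps lie within that. At the more reliable ωB97M-V/def2-TZVP the median reaction energy for the Curtius rearrangement would be about -56 kcal/mol in place of -47.6 kcal/mol.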